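`[N-:1]=[N+:6]=[O:4].C/[CH:7]=[CH:5]/CC#N>>C[C@H:7]1[N:1]=[N:6][O:4][C@@H:5]1CC#N`

`[N-:1]=[N+:6]=[O:4].C/[CH:7]=[CH:5]/C1OCCO1>>C[C@@H:7]1[N:1]=[N:6][O:4][C@H:5]1C1OCCO1`

As drawn, from left to right, either reaction is a 1,3-dipolar cycloaddition of nitrous oxide to an alkene.

What stays the same in the cyanomethyl member and the 1,3-dioxolan-2-yl member is nitrous oxide, a chain of three atoms with N6 in the centre, drawn with a positive charge, N1 at one end, drawn with a negative charge, and O4 at the other. Its partner in each member is a disubstituted alkene with the double bond C5-C7 and its two substituents drawn trans. C7 carries a methyl group in both members. In the same step, O4-C5 forms and N1-C7 forms, which makes two new bonds. C5-C7 drops to a single bond, and O4-N6 drops to a single bond. None of the drawn bonds breaks outright. The one change between the members is the group on C5, an atom of the new O4-C5 bond. In the cyanomethyl member it is a methylene carrying a cyano group; in the 1,3-dioxolan-2-yl member it is a saturated ring of five atoms, two of them oxygen, joined to C5 through the carbon between those oxygens. Each product is a five-membered ring of O4, N6, N1, C7 and C5, with N1 and N6 doubly bonded, the methyl group on C7 and the changed group on C5.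

Both levels use one set of geometries, optimised at B3LYP-D3(BJ)/def2-SVP; every barrier below is an electronic energy in the gas phase; no lower barrier is named where the two lie within 1.0 kcal/mol; the zero of both barriers is the separated molecules. The barriers at B3LYP-D3(BJ)/def2-SVP are 24.8 kcal/mol for the cyanomethyl member and 23.4 kcal/mol for the 1,3-dioxolan-2-yl member: the 1,3-dioxolan-2-yl member has the lower barrier, by 1.4 kcal/mol. The cyanomethyl member comes to a barrier of 27.9 kcal/mol at B3LYP-D3(BJ)/def2-TZVP, the 1,3-dioxolan-2-yl member to one of 26.7 kcal/mol; the gap is 1.2 kcal/mol, and the lower barrier is the 1,3-dioxolan-2-yl member's. From B3LYP-D3(BJ)/def2-SVP to B3LYP-D3(BJ)/def2-TZVP the cyanomethyl member's barrier moves by +3.1 kcal/mol and the 1,3-dioxolan-2-yl member's by +3.3 kcal/mol; the gap between the two, counted as the 1,3-dioxolan-2-yl member's barrier less the cyanomethyl member's, changes from -1.4 kcal/mol to -1.2 kcal/mol, by 0.2 kcal/mol. Across 214 counted pairs of 201 reactions in this class, by size, the median move is 3.3 kcal/mol for a barrier and 0.2 kcal/mol for a gap, and eight gaps of ten move by 0.5 kcal/mol or less; the order that is called at B3LYP-D3(BJ)/def2-SVP, in 120 pairs, stands at B3LYP-D3(BJ)/def2-TZVP in 111, is turned round in none and is too close to call in 9; this pair is among those counted. For a further pair of this class, the gap at B3LYP-D3(BJ)/def2-TZVP is usually found within 0.5 kcal/mol of the gap at B3LYP-D3(BJ)/def2-SVP; against a gap's 0.2 kcal/mol, a barrier's own median move is 3.3 kcal/mol: twice as much or more; the 0.5 kcal/mol comes from the spread of the gaps' moves and says nothing of the error of either level. The gap of this pair moves by 0.2 kcal/mol, which lies within the 0.5 kcal/mol that covers eight cases of ten; the order of the two holds, with the 1,3-dioxolan-2-yl member the lower at B3LYP-D3(BJ)/def2-SVP as at B3LYP-D3(BJ)/def2-TZVP.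

How often such an estimate holds was counted on some computed cases of the class; for further cases it may hold less often.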